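In `[N-:3]=[N+:9]=[O:7].CC(=O)[C:8]1=[CH:5]CCCC1>>CC(=O)[C@:8]12CCCC[C@H:5]1[O:7][N:9]=[N:3]2`, the acetyl group sits on C8, one end of the carbon-carbon double bond of the six-membered ring. C5, the other end of that double bond, carries a hydrogen and a ring methylene group. C8 has a ring methylene group as its third neighbour. The second reactant is a chain of three atoms with N9 in the middle and N3 and O7 at its ends. As drawn, N3 bears a formal negative charge and N9 a formal positive one.

Which end of the chain goes to which carbon? In the product O7 is bonded to C5 and N3 is bonded to C8. The oxygen end thus stands on the carbon that carries the hydrogen, and the nitrogen end on the carbon that carries the acetyl group. N9 stays between them and gains no carbon neighbour.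

What does the product look like? C8, C5, O7, N9 and N3 make up a five-membered ring, and this ring shares the bond between C5 and C8 with the six-membered ring. N3-N9 is drawn as a double bond on both sides of the reaction. The formal charges of the chain are gone from the product. C8 and C5 each have four neighbours now and are drawn as stereocentres. C5 keeps its hydrogen, and the acetyl group stands unchanged on C8.

What shape does the transition state take? O7-C5 and N3-C8 form in the same step. At the saddle point the reacting atoms form a ring of five atoms, and the carbonyl of the acetyl group is s-cis to the reacting C5-C8 double bond.

What does it take to reach that saddle point?

Energies are electronic, at B3LYP-D3(BJ)/def2-SVP; the barrier is counted from the complex of the two partners; each number in a solvent rests on single points at the gas-phase geometries and is set against the gas phase; 0.5 kcal/mol or less counts as about the same. The calculation finds a barrier of 28.9 kcal/mol in the gas phase for this step.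

In the conductor-like model acetonitrile raises the barrier by 0.1 kcal/mol and toluene raises it by 0.1 kcal/mol: both count as about the same as in the gas phase. In SMD acetonitrile lowers the barrier by 0.5 kcal/mol and toluene lowers it by 0.1 kcal/mol: both count as about the same as in the gas phase. The two continuum models part most for acetonitrile: SMD gives a barrier 0.6 kcal/mol lower than the conductor-like model.

By charge is meant the IAO charge. The labelled atoms are N3, N9 and O7 of the three-atom chain and C5 and C8 of the ring double bond; at them O7-C5 and N3-C8 form, and O7-N9 and C5-C8 each drop to a single bond. The labelled atoms bear 0.30 e less charge, whatever its sign, at the transition state than at the reactant end of the path. Of every 100 steps computed alike whose labelled atoms bear over 0.10 e less charge, signs aside, at the transition state, acetonitrile in the conductor-like model lowers the barrier in 30, leaves it about the same in 35 and raises it in 35: this step is one of the 35 with about the same barrier; in SMD acetonitrile leaves this step's barrier about the same.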